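I start with the drawing: `CO[C:6](=[O:1])[CH-:5][N+:4]#[C:2]c1cccc(C(F)(F)F)c1>>CO[c:6]1[o:1][c:2](-c2cccc(C(F)(F)F)c2)[n:4][cH:5]1`. C6 carries a methoxy group and a double bond to O1, so it is the ester carbon. Its neighbour C5 bears one hydrogen and the formal negative charge. N4 holds the formal positive charge and sits between C5 and C2. C2 is triply bonded to N4 and carries the aryl ring, with a trifluoromethyl group in the meta position. As drawn, from left to right, this step is a ring closure of a C-acyl nitrile ylide to an oxazole.

Now the bonds. C2-O1 forms, and it is the one new bond. The product drawn on the right has a five-membered ring. C6-O1 drops to a single bond. C5-C6 gains double-bond character. C2-N4 is drawn triple on the left and stands in the ring on the right.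

I have four questions. How far apart are C2 and O1 at the saddle point? How much of the new bond exists there? Do the other bonds keep pace with it? Does charge shift on the two closing atoms?

I take the distance. The optimised structure has C2-O1 measuring 2.27 Å at the transition state, and the path ends with C2-O1 measuring 1.38 Å at the product end of the path.

Next come the bond orders. By bond order is meant the Wiberg bond order in the IAO basis, by charge the IAO charge, at B3LYP-D3(BJ)/def2-SVP. The saddle point carries a bond order of 0.22 for C2-O1 at the transition state. C2-O1 has covered 18% of the way to its product bond order. Around the ring I see a bond order of 1.19 for C5-C6 and a bond order of 1.53 for C6-O1. The old triple bond stands at a bond order of 2.11 for C2-N4.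

Now the charges. The calculation has C2 with a charge of 0.05 e at the reactant end of the path and C2 with a charge of 0.22 e at the transition state. Beside that I note O1 with a charge of -0.49 e at the reactant end of the path and O1 with a charge of -0.51 e at the transition state.

Where does this point lie between reactant and product? The saddle point is early. The path runs in two stages through a single transition state, with no minimum between them.

How high is it? Unless the sentence names something else, read every energy as free energy (low modes after Grimme, 1 M) at ωB97M-V/def2-TZVP on geometries from B3LYP-D3(BJ)/def2-SVP in the gas phase and every barrier as measured from the reactant at its lowest located minimum. For the climb I get a barrier of 6.6 kcal/mol at ωB97M-V/def2-TZVP//B3LYP-D3(BJ)/def2-SVP in the gas phase, in free energy (low modes after Grimme, 1 M), above the reactant at its lowest located minimum.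

Where does the step end? The ring closure finishes with a -27.3 kcal/mol reaction energy at ωB97M-V/def2-TZVP//B3LYP-D3(BJ)/def2-SVP in the gas phase, in free energy (low modes after Grimme, 1 M), between the reactant and the product, each at its lowest located minimum.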